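`CN(C)C(=O)[C:3]1=[N:8][C@H:1](C)[CH2:2]1>>CN(C)C(=O)[C:3](=[CH2:2])/[N:8]=[CH:1]\C`

`C[C@@H:1]1[CH2:2][C:3](c2c(F)c(F)c(F)c(F)c2F)=[N:8]1>>C/[CH:1]=[N:8]\[C:3](c1c(F)c(F)c(F)c(F)c1F)=[CH2:2]`

Each of the two reactions drawn here, read from left to right, is a four-electron ring opening of a 1-azetine.

One thing differs between these two structures: the group on C3. In the dimethylcarbamoyl member, C3 carries a carbonyl carbon with a dimethylamino group on it, making an amide. In the pentafluorophenyl member, C3 carries a benzene ring with fluorine on all five remaining ring carbons. The rest of the two molecules is identical. Each has a four-membered ring of three carbons and one nitrogen, running C1, C2, C3, N8 and back to C1. C3 and N8 share the ring's double bond. C2 is a plain methylene. C1 bears a methyl group and a hydrogen, and it is the one stereocentre of the ring.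

The change is the same in both reactions. C2-C1 breaks, and no bond forms between atoms that were apart. C2-C3 rises to a double bond, N8-C1 rises to a double bond, and C3-N8 drops to a single bond. The varied group sits directly on C3, an atom whose bonds to both ring neighbours change. Each product is an open chain: C2 is a terminal methylene double-bonded to C3, C3 is singly bonded to N8, and N8 is double-bonded to C1, which carries the methyl group and one hydrogen. The varied group stays on C3, and C1 is no longer a stereocentre.

Gaps of 1.0 kcal/mol or less are left uncalled; the barriers are told in electronic energy, all of them at B3LYP-D3(BJ)/def2-SVP; for either member a barrier is the height above the reactant at its lowest located minimum; the energies in both media rest on the geometries optimised in the gas phase.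

In the gas phase the calculation gives 38.2 kcal/mol for the dimethylcarbamoyl member and 38.8 kcal/mol for the pentafluorophenyl member; at 0.6 kcal/mol apart the two are too close to call.

For the dimethylcarbamoyl member the barrier in a conductor-like polarizable continuum model of acetonitrile is 38.0 kcal/mol, for the pentafluorophenyl member it is 39.1 kcal/mol; between the two lies a gap of 1.1 kcal/mol, the dimethylcarbamoyl member being the lower.

The dimethylcarbamoyl member's barrier moves by -0.2 kcal/mol from the gas phase to the conductor-like model of acetonitrile, the pentafluorophenyl member's by +0.3 kcal/mol; the pentafluorophenyl member's barrier less the dimethylcarbamoyl member's makes a gap of +0.6 kcal/mol before the change and of +1.1 kcal/mol after, a move of 0.5 kcal/mol.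

Over 399 counted pairs, made of 336 reactions of this class, the median size of a barrier's move is 0.4 kcal/mol, that of a gap's move 0.4 kcal/mol; 0.9 kcal/mol or less holds for eight of ten gaps; where the gap is called in the gas phase, in 266 pairs, the order holds in the conductor-like model of acetonitrile in 248, turns in none and is too close to call in 18; the count holds this pair too.

Where a further pair of the class comes in, carry the gap over from the gas phase to the conductor-like model of acetonitrile unchanged and allow 0.9 kcal/mol, which covers eight cases of ten; a barrier by itself moves by 0.4 kcal/mol in the median, no further than a gap (0.4 kcal/mol); the 0.9 kcal/mol comes from the spread of the gaps' moves and holds nothing of the error of the continuum model.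

Worked on this pair: a move of 0.5 kcal/mol, within the 0.9 kcal/mol that eight of ten keep; the order of the two is too close to call in the gas phase and called in the conductor-like model of acetonitrile, with the dimethylcarbamoyl member the lower.

How often such an estimate holds was counted on some computed cases of the class; for further cases it may hold less often.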